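`C/[N+:4]([O-:7])=[CH:2]/C1CC1.FC(F)(F)C[C:8]#[CH:5]>>C[N:4]1[O:7][CH:5]=[C:8](CC(F)(F)F)[C@H:2]1C1CC1`

`C=C/[CH:2]=[N+:4](/C)[O-:7].FC(F)(F)C[C:8]#[CH:5]>>C=C[C@@H:2]1[N:4](C)[O:7][CH:5]=[C:8]1CC(F)(F)F`

Read from left to right, both reactions drawn here are of one class: each is a 1,3-dipolar cycloaddition of a nitrone to an alkyne.

One change separates the two: C2 of the nitrone carries a cyclopropyl group in the cyclopropyl member and a vinyl group in the vinyl member. Everything else is drawn alike. In the nitrone, C2 has one hydrogen and a double bond to N4. N4 also carries a methyl group and O7, with the formal plus charge on N4 and the minus charge on O7. The alkyne is the same molecule in both members: C8 and C5 share the triple bond, C5 has a hydrogen, and C8 has a methylene that bears a trifluoromethyl group.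

Two bonds form in both reactions, C2-C8 and O7-C5, and none breaks as drawn. C2-N4 drops to a single bond, and C8-C5 ends up as a double bond. The changed group sits directly on C2, an atom that takes on a new bond. Each product is a neutral five-membered ring of N4, O7, C5, C8 and C2. On C2 it keeps one hydrogen and the cyclopropyl or vinyl group, which is drawn intact. C8 keeps its methylene and trifluoromethyl group, and N4 keeps its methyl group.

The geometries come from B3LYP-D3(BJ)/def2-SVP for both kinds of energy, the harmonic frequencies from the same level; for either member a barrier is the height above the separated molecules; two barriers that lie 1.0 kcal/mol or less apart count as too close to call; all barriers here come from one level, B3LYP-D3(BJ)/def2-SVP, in the gas phase; for the free energies every molecule counts as an ideal gas at 1 atm and 298.15 K; the free energy, unlike the electronic energy, counts that two separate molecules give up free motion to reach one saddle point.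

In electronic energy, the cyclopropyl member has a barrier of 6.4 kcal/mol and the vinyl member one of 8.2 kcal/mol; the gap is 1.8 kcal/mol, and the lower barrier is the cyclopropyl member's.

For the cyclopropyl member the barrier in free energy is 21.4 kcal/mol, for the vinyl member it is 21.7 kcal/mol: the two lie 0.3 kcal/mol apart, too close to call.

From electronic energy to free energy the cyclopropyl member's barrier moves by +15.0 kcal/mol and the vinyl member's by +13.5 kcal/mol: the gap (the vinyl member's barrier less the cyclopropyl member's) goes from +1.8 kcal/mol to +0.3 kcal/mol and so moves by 1.5 kcal/mol.

For the 264 pairs counted in this class, which 272 reactions make up, a single barrier moves by a median of 13.4 kcal/mol, the gap of a pair by a median of 0.5 kcal/mol, signs left aside; eight of ten gaps keep within 0.9 kcal/mol; counted over the 181 pairs whose gap is called in electronic energy: the same order in free energy in 162, the other order in none, too close to call in 19; this pair is one of those counted.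

Where a further pair of the class comes in, the estimate of the gap in free energy is the gap in electronic energy, to within 0.9 kcal/mol in eight cases of ten; a single barrier is another matter: its median move, 13.4 kcal/mol, is at least twice the gap's, 0.5 kcal/mol; what is counted is how the change of the kind of energy carries through a pair, not the error of the harmonic treatment.

With 1.5 kcal/mol, the move of this pair's gap lies beyond the 0.9 kcal/mol that eight of ten keep; the order of the two is called in electronic energy and too close to call in free energy.

How often such an estimate holds was counted on some computed cases of the class; for further cases it may hold less often.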